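`CC[C:6](=O)[O:3]/[C:7](C)=[N:8]/c1ccco1`

Notes to self: the bond to make is N8-C6 and the bond to break is O3-C6, in `CC[C:6](=O)[O:3]/[C:7](C)=[N:8]/c1ccco1>>CC[C:6](=O)[N:8](c1ccco1)[C:7](C)=[O:3]`. The step drawn here, read from left to right, is a Mumm rearrangement.

Reactant and product are isomers: one molecule on each side. Left side first. C6 is the carbonyl carbon of a propanoyl group, and it holds an ethyl group, its carbonyl oxygen and O3. O3 is singly bonded to C6 and to C7, which links the two halves of the molecule. C7 carries a methyl group and is double-bonded to N8. N8 has one further substituent, a furan ring, attached at the ring carbon next to the ring oxygen.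

Right side: an imide. N8 is a three-connected nitrogen here, bonded to C6, C7 and the same ring carbon of the furan. On C6, the third partner is now N8, and the propanoyl group sits on nitrogen. C7-O3 rises to a double bond, and O3 is now the carbonyl oxygen of an acetyl group made up of C7 and its methyl. C7-N8 drops to a single bond. O3 ends up with C7 as its sole partner.

The geometries come from B3LYP-D3(BJ)/def2-SVP and stay the same at both levels; the energies are electronic, in the gas phase; reaction energies are differences between the reactant and the product, each at its lowest located minimum. This step's reaction energy is -12.2 kcal/mol at B3LYP-D3(BJ)/def2-SVP and -10.8 kcal/mol at B3LYP-D3(BJ)/def2-TZVP; the shift is +1.4 kcal/mol. For this class (155 counted steps), the median shift is +2.1 kcal/mol and eight of ten fall between +1.2 kcal/mol and +2.9 kcal/mol; this step, one of those counted, lies inside that span. Given a further step of the class, add 2.1 kcal/mol to the value at B3LYP-D3(BJ)/def2-SVP, and the result estimates that step's reaction energy at B3LYP-D3(BJ)/def2-TZVP, with a margin of 0.9 kcal/mol, that span's farthest reach from its median; that margin is on the change of level alone. This step by the rule: -12.2 kcal/mol plus 2.1 kcal/mol comes to -10.1 kcal/mol, where B3LYP-D3(BJ)/def2-TZVP gives -10.8 kcal/mol, a gap of 0.7 kcal/mol, inside the margin; the rule aside, 1.4 kcal/mol separates the value at B3LYP-D3(BJ)/def2-SVP from the value at B3LYP-D3(BJ)/def2-TZVP.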